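`C[C:9]#[N+:8][O-:4].COC[CH:2]=[CH2:1]`

A methyl group on the nitrile carbon C9 and a methoxymethyl group on the alkene carbon C2 are what sit next to the reacting atoms in `C[C:9]#[N+:8][O-:4].COC[CH:2]=[CH2:1]>>COC[C@@H:2]1[C:9](C)=[N:8][O:4][CH2:1]1`. The step drawn here, read from left to right, is a 1,3-dipolar cycloaddition of a nitrile oxide to an alkene.

What is each molecule? The nitrile oxide `C[C:9]#[N+:8][O-:4]` is a chain of C9, N8 and O4, with a triple bond joining C9 and N8 and a single bond joining N8 and O4. N8 bears a formal positive charge and O4 a formal negative charge. The methyl group on C9 is the one substituent of this chain. Its partner, the alkene `[CH2:1]=[CH:2]COC`, has a methylene end at C1. C2 carries one hydrogen and the methoxymethyl group, and the ether oxygen of that group takes no part in the bonds that change.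

Which atoms are joined? The carbon end of the chain meets the substituted alkene carbon, and the oxygen end meets the methylene end. Two bonds form: C9-C2 and O4-C1.

What becomes of the bonds already there? C9-N8 drops from a triple to a double bond. C2-C1 drops to a single bond. N8-O4 is drawn as a single bond on both sides of the arrow. The formal charges on N8 and O4 are gone from the drawn product.

What is new in the product? `COC[C@H:2]1[CH2:1][O:4][N:8]=[C:9]1C` holds a five-membered ring of three carbons, one nitrogen and one oxygen. C9 bears its methyl group and a double bond to N8. C2 bears its hydrogen and the methoxymethyl group, and is a stereocentre drawn with one configuration. C1 is a ring methylene bonded to O4.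

Both barriers count from the separated molecules, at B3LYP-D3(BJ)/def2-SVP, with geometries and harmonic frequencies of that level, as ideal gases at 298.15 K and 1 atm each; in this class two molecules meet at the saddle point. The Gibbs free energy of activation is the electronic barrier plus the changes in zero-point energy and thermal enthalpy, plus the entropy term, which is minus the temperature times the change in entropy. A correction of +12.4 kcal/mol leads from 9.1 kcal/mol in electronic energy to 21.5 kcal/mol in free energy. By itself the entropy term is +12.0 kcal/mol: two molecules that moved freely are one unit at the saddle point, and that motion is now vibration. 1,460 reactions counted for the class: a median correction of +13.2 kcal/mol, four in five between +11.6 kcal/mol and +14.5 kcal/mol; here it lies inside that range. For a further reaction of the class: its electronic barrier plus 13.2 kcal/mol, margin 1.6 kcal/mol: enough in at least four of five counted reactions. 9.1 kcal/mol plus 13.2 kcal/mol makes 22.3 kcal/mol; computed: 21.5 kcal/mol; the gap, 0.8 kcal/mol, lies inside the margin.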